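`C[BH-:1](C)[O+:5]=[C:6](C)CC(F)(F)F`

H1-C6 has to be made and B1-H1 has to be broken in `C[BH-:1](C)[O+:5]=[C:6](C)CC(F)(F)F>>C[B:1](C)[O:5][C@H:6](C)CC(F)(F)F`. As drawn, from left to right, this step is a hydride shift from boron to carbon in the Lewis adduct of a borane and a carbonyl compound. On the left stands a single species, the adduct of dimethylborane with a ketone. Its boron, B1, carries a negative formal charge and four substituents: two methyl groups, H1 and O5. O5 carries the positive formal charge and is joined to C6 by a double bond. C6 is three-coordinate, with a methyl group and a methylene group as its carbon substituents, and that methylene group ends in a trifluoromethyl group. C6 bears no hydrogen on this side. On the right stands a single neutral molecule, a borinic ester. B1 there has three substituents, the two methyl groups and O5, and no hydrogen. O5 has two single bonds and no formal charge, and it links B1 to C6. C6-O5 drops to a single bond. C6 is four-coordinate on this side, bearing the former H1, O5, the methyl group and the fluorinated chain, which are four different substituents, and the product is drawn with a defined configuration at this centre. The two levels differ in how the energy is computed, not in the structures: the geometries are those of B3LYP-D3(BJ)/def2-SVP; reaction energies are differences between the reactant and the product, each at its lowest located minimum; the comparison is of electronic energies in the gas phase. For this step the calculation gives a reaction energy of -47.7 kcal/mol at M06-2X/def2-TZVP and of -45.5 kcal/mol at ωB97M-V/def2-TZVP, a shift of +2.2 kcal/mol. In this class, with 253 steps counted, the same change of level shifts the reaction energy by +2.2 kcal/mol in the median, by +1.8 kcal/mol to +2.6 kcal/mol in eight of ten; this step is among those counted and lies inside that span. For a further step of this class, add 2.2 kcal/mol to the value at M06-2X/def2-TZVP, and the result estimates that step's reaction energy at ωB97M-V/def2-TZVP; 0.4 kcal/mol is the margin (how far that span reaches from its median); the margin is on the shift between the two levels alone, not on how accurate either level is. On this step -47.7 kcal/mol plus 2.2 kcal/mol gives -45.5 kcal/mol, which is the value computed at ωB97M-V/def2-TZVP to the tenth.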